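Notes to self on a blind forecast, so I can check my own instincts against it. The forecaster had the two drawn structures, the list of bonds that change, the level and the medium. It had no geometry, no energy and no bond order from the calculation.

The step is `[H]/N=[C:7](\[C:4](N)=[CH:5]/C)[CH2:6]C>>C[CH:5]([C:4](N)=[C:7]=N)[CH2:6]C`. Reading the drawing: in the reactant `[H]/N=[C:7](\[C:4](N)=[CH:5]/C)[CH2:6]C`, C6 is the methylene carbon of an ethyl group and is bonded to the imine carbon C7. C7 is bonded to C4, which bears the amino group, and C4 is double-bonded to C5, which bears a methyl group. In the product `C[CH:5]([C:4](N)=[C:7]=N)[CH2:6]C`, C6 is bonded to C5. So C6-C5 forms and C6-C7 breaks. C4-C5 drops to a single bond, and C4-C7 rises to a double bond. The four reacting atoms C6, C7, C4 and C5 make a four-membered ring at the saddle point.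

Now the forecast. The forecaster reasoned that this is a thermal shift of a saturated alkyl group over a three-atom fragment. It argued that no lone pair could bridge the shift and that no ring would keep the geometry in place. The forecaster thought orbital symmetry should disfavour the motion, so it expected a costly saddle point. The amino group on C4 was expected to help somewhat as a donor, and the forecaster judged that this help would not make the step easy. The alkyl groups were expected to add hardly anything. For the geometry, the forecaster pictured C6 above the fragment, with the old and the new partner both expected at long distances close to each other. It expected the breaking bond to be marginally the shorter of the two. The forecaster thought the cumulated product should be less stable than the conjugated reactant. It guessed a central transition state.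

Next, what the calculation gives, geometry before energy. The saddle point shows lengths of 2.30 Å for C6-C5 and 2.23 Å for C6-C7 at the transition state. For the bonding I need a convention: the charges are IAO charges and the bond orders are of Wiberg's kind, in the IAO basis, at B3LYP-D3(BJ)/def2-SVP on the data set's geometries. The two partial bonds to the ethyl carbon come out as C6-C5 with a bond order of 0.41 at the transition state and C6-C7 with a bond order of 0.42. The backbone of the fragment has C4-C7 with a bond order of 1.36 and C4-C5 with a bond order of 1.29. On how far each partial bond has changed: C6-C5 stands at 40% of its change in bond order, and C6-C7 stands at 58% of its change in bond order. The charges there are -0.30 e on C6, 0.07 e on C7 and -0.09 e on C5.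

For the energies, the convention: what follows is electronic energy at B3LYP-D3/TZVP in the gas phase wherever nothing else is named, with each barrier counted from the reactant as the data set optimised it on its own. The energies are the RGD1 data set's own, at B3LYP-D3/TZVP; the set assigned the saddle point to this reaction with a trained classifier and reports no path followed from it at a DFT level; bond orders and charges are ours, at B3LYP-D3(BJ)/def2-SVP on the data set's geometries. The calculation gives a barrier in electronic energy at B3LYP-D3/TZVP in the gas phase (above the reactant as the data set optimised it on its own) that comes to 90.1 kcal/mol. Between the two sides it gives a reaction energy in electronic energy at B3LYP-D3/TZVP in the gas phase (between the molecules of the two sides, each as the data set optimised it on its own) that comes to 14.1 kcal/mol. For the back reaction it gives a reverse barrier of 76.0 kcal/mol in electronic energy at B3LYP-D3/TZVP in the gas phase (above the product as the data set optimised it on its own).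

The verdicts, item by item. On the forming bond: the blind forecast of 2.22 Å for C6-C5 at the transition state is 0.08 Å shorter than the calculated value and counts as a hit. On the breaking bond: the forecast of 2.15 Å for C6-C7 is 0.08 Å shorter than the calculated value and counts as a hit. On the position of the saddle point: the blind forecast that the transition state would be central holds: this is a central transition state. On the height of the barrier: the blind forecast of 58.0 kcal/mol for the barrier in electronic energy at B3LYP-D3/TZVP in the gas phase (above the reactant as the data set optimised it on its own) lies 32.1 kcal/mol under the calculated value.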